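The acetyl member: `CC(=O)[C:10]1=[C:2](C(C)(C)C)[O:6][C:8](=[O:3])[C:5]1=[O:7]>>CC(=O)[C:10]([C:2](C(C)(C)C)=[O:6])=[C:5]=[O:7].[C-:8]#[O+:3]`

The trifluoroacetyl member: `CC(C)(C)[C:2]1=[C:10](C(=O)C(F)(F)F)[C:5](=[O:7])[C:8](=[O:3])[O:6]1>>CC(C)(C)[C:2]([C:10](C(=O)C(F)(F)F)=[C:5]=[O:7])=[O:6].[C-:8]#[O+:3]`

As drawn, from left to right, either reaction is a loss of carbon monoxide from a furan-2,3-dione to an alpha-oxoketene.

What stays the same in both reactions is the ring and what happens to it. The acetyl member and the trifluoroacetyl member each start from a five-membered ring of four carbons and one oxygen. Going round it, C2 carries a tert-butyl group and is double-bonded to C10, C10 is joined to C5, C5 carries O7 as a ketone and is joined to C8, C8 carries O3 as a carbonyl, and O6 links C8 back to C2. Two bonds break, O6-C8 and C8-C5, and no new bond forms between atoms that were apart. C8 and O3 leave the ring as carbon monoxide, drawn with a triple bond. In the opened chain, O6-C2 rises to a double bond, and C2 is now a ketone carbon holding the tert-butyl group. C10-C2 drops to a single bond and C5-C10 rises to a double bond. C5, still joined to O7, ends as the middle carbon of a ketene.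

The one change is the group on C10: an acetyl group in the acetyl member, a trifluoroacetyl group in the trifluoroacetyl member, with three fluorines in place of three hydrogens on the outer carbon of that group. C10 breaks no bond of its own, and it stands next to both C5 and C2. In the organic product, C10 bears the ketene, the tert-butyl ketone and the acetyl or trifluoroacetyl group.

Two barriers that lie 1.0 kcal/mol or less apart count as too close to call; one set of geometries, from the gas phase, serves both media; either member's barrier starts from the reactant at its lowest located minimum; the numbers compared are electronic energies at B3LYP-D3(BJ)/def2-SVP. In the gas phase, the acetyl member has a barrier of 33.2 kcal/mol and the trifluoroacetyl member one of 31.3 kcal/mol: the trifluoroacetyl member has the lower barrier, by 1.9 kcal/mol. The acetyl member's barrier stands at 34.6 kcal/mol and the trifluoroacetyl member's at 33.1 kcal/mol in a conductor-like polarizable continuum model of toluene; the trifluoroacetyl member's is the lower by 1.5 kcal/mol. The acetyl member's barrier moves by +1.4 kcal/mol from the gas phase to the conductor-like model of toluene, the trifluoroacetyl member's by +1.8 kcal/mol; the gap, the trifluoroacetyl member's barrier less the acetyl member's, goes from -1.9 kcal/mol to -1.5 kcal/mol: a move of 0.4 kcal/mol. Taking the counted pairs of the class together, 365 pairs of 258 reactions, the same change of medium moves a barrier by 1.6 kcal/mol in the median and a pair's gap by 0.2 kcal/mol, sizes without sign; eight of ten gaps move by 0.5 kcal/mol or less; counted over the 208 pairs whose gap is called in the gas phase: the same order in the conductor-like model of toluene in 197, the other order in none, too close to call in 11; the count takes in this pair too. As for a further pair of this class, the gap in the gas phase stands for the gap in the conductor-like model of toluene, give or take 0.5 kcal/mol in eight cases of ten; a single barrier is another matter: its median move, 1.6 kcal/mol, is at least twice the gap's, 0.2 kcal/mol; none of these numbers says how accurate the continuum model is. With 0.4 kcal/mol, the move of this pair's gap lies within the allowance of 0.5 kcal/mol; the pair's order holds: the trifluoroacetyl member has the lower barrier in the gas phase and in the conductor-like model of toluene.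

How often such an estimate holds was counted on some computed cases of the class; for further cases it may hold less often.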